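The question asks which bonds change in the step below, and what its barrier says for a further reaction of the same class.

In `CC(=O)c1ccc([C:3]2=[C:6](C#N)[C@@H:8]3O[C@H:2]2[CH:4]=[CH:9]3)cc1>>CC(=O)c1ccc(-[c:3]2[c:6](C#N)[cH:8]o[cH:2]2)cc1.[CH:9]#[CH:4]`, C3 and C6 are joined by a double bond; C3 carries a benzene ring with an acetyl group para to it, and C6 carries the cyano group. The step drawn here, read from left to right, is a retro-Diels-Alder loss of an alkyne from a 7-oxanorbornadiene to a furan.

The reactant is a bicyclic ether: one six-membered carbocycle, bridged across by a single oxygen atom. That oxygen atom joins C2 and C8, and each of these two carbons also bears one hydrogen. C2 is bonded to C3 and C4, while C8 is bonded to C6 and C9. The cyano group thus stands on the carbon next to C8, and the benzene ring on the carbon next to C2. C4 and C9 are joined by a double bond, and each bears one hydrogen and no further group.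

Two bonds break in this step: C8-C9 and C2-C4. These are the two single bonds that tie the unsubstituted bridge to the rest of the skeleton. The oxygen bridge stays bonded to both C2 and C8. C6-C3 drops to a single bond, C8-C6 rises to a double bond, and C3-C2 rises to a double bond. C4-C9 rises to a triple bond.

The new ring is the furan of `CC(=O)c1ccc(-[c:3]2[cH:2]o[cH:8][c:6]2C#N)cc1`, with five ring atoms. In it, C2 and C8 each bear a hydrogen and flank the oxygen, C3 bears the acetyl-substituted benzene ring, and C6 bears the cyano group. Acetylene, `[CH:9]#[CH:4]`, is the second product, made up of C4 and C9 with one hydrogen each.

B3LYP-D3(BJ)/def2-SVP, gas phase, for energies, geometries and harmonic frequencies alike; in this class one molecule passes through the saddle point, and both barriers count from the reactant at its lowest located minimum. Zero-point energy is what a molecule's vibrations keep at absolute zero; a barrier takes in its change from starting point to saddle point. This reaction's barrier: 39.9 kcal/mol in electronic energy, 36.5 kcal/mol with zero-point energy; the correction is -3.4 kcal/mol. 196 reactions of the class are counted: their median correction is -2.9 kcal/mol, and four of five run from -3.4 kcal/mol to -2.3 kcal/mol. What to try on a further reaction of the class: take off 2.9 kcal/mol, allow a margin of 0.6 kcal/mol; at least four cases in five stayed inside that. Here: 37.0 kcal/mol with the median correction, 36.5 kcal/mol by the calculation: 0.5 kcal/mol apart, inside the margin.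

How often such an estimate holds was counted on some computed cases of the class; for further cases it may hold less often.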